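Notes to self, reading the drawing first: `C/[N:7]=[C:1](\c1ccc(Cl)cc1)[O:5][c:2]1ccccc1>>C[N:7]([C:1](c1ccc(Cl)cc1)=[O:5])[c:2]1ccccc1`. C1 carries a para-chlorophenyl ring, a double bond to N7 and a single bond to O5. N7 has one other substituent, a methyl group. O5 links C1 to C2, and C2 is the ring carbon of an unsubstituted phenyl group. Neither ring carbon next to C2 carries a substituent, and neither do the two ring carbons next to the point where the chlorinated ring joins C1. The starting molecule is an imidate, and the atoms that matter here form a chain: C2, O5, C1, N7. One molecule goes in and one comes out, and the two are isomers. The phenyl group moves from oxygen to nitrogen: C2-O5 breaks and C2-N7 forms, with C2 changing partners. In the same step, O5-C1 rises to a double bond and C1-N7 drops to a single bond. The product is a tertiary amide, in which O5 is now a carbonyl oxygen on C1 and N7 now bears three carbon substituents, the new one being the phenyl ring through C2.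

For this reaction's class there is a card (the numbers of one class's reactions, counted together), made from 36 reactions that we computed ourselves; as drawn, each is a Chapman rearrangement; without exception they start from an aryl or pyridin-2-yl N-methylimidate, a phenyl acetimidate with an aryl or furyl group on nitrogen, or phenyl N-(3-methoxyphenyl)formimidate, with a second aromatic ring on the imidoyl carbon, on the ring that shifts or on nitrogen. A barrier counts from the minimum at the reactant end of the path; all energies are electronic, at ωB97M-V/def2-TZVP//B3LYP-D3(BJ)/def2-SVP in the gas phase. 41.0 kcal/mol is the card's median barrier, and 39.4 kcal/mol to 44.5 kcal/mol holds eight of ten of its barriers. As an estimate for a member left out, the median of the others has a mean absolute error of 1.8 kcal/mol; for 53% of the members it lies within two kcal/mol. For this reaction, left out of the count, the card says 41.2 kcal/mol. 40.6 kcal/mol is the barrier from this reaction's own calculation. Held against the range that eight in ten of the card's barriers fill, this barrier lies inside it. The estimate stands 0.6 kcal/mol too high, which is smaller than the 1.8 kcal/mol that the card errs by on the mean. At the saddle point, C2-N7 spans 1.81 Å to 1.89 Å over the card's middle eight tenths, is estimated at 1.84 Å and calculated at 1.82 Å; C2-O5 spans 1.69 Å to 1.79 Å over the card's middle eight tenths, is estimated at 1.71 Å and calculated at 1.69 Å.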